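Looking over the partners, I check what hangs on the reacting atoms: in `[CH:9]#[N+:1][O-:2]` the carbon C9 carries one hydrogen and nothing else, and in `CC(C)N(C)[C:6]#[N:3]` the nitrile carbon C6 carries a nitrogen that bears a methyl group and an isopropyl group. The whole scheme is `[CH:9]#[N+:1][O-:2].CC(C)N(C)[C:6]#[N:3]>>CC(C)N(C)[c:6]1[o:2][n:1][cH:9][n:3]1`. As drawn, from left to right, this step is a 1,3-dipolar cycloaddition of a nitrile oxide to a nitrile.

The nitrile oxide is a short chain of three atoms, C9 to N1 to O2, with a triple bond between C9 and N1, a formal plus charge on N1 and a formal minus charge on O2. On the other partner the reacting unit is the triple bond N3-C6. N3 is the open end of the nitrile and carries no substituent. C6 stands next to the nitrogen with the two alkyl groups, and the bonds to those groups stay as they are.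

Two bonds form, both between the partners. C9-N3 joins the carbon end of the nitrile oxide to the nitrile nitrogen, and O2-C6 joins the oxygen end to the nitrile carbon. The triple bond C9-N1 drops to a double bond, and the triple bond N3-C6 drops to a double bond. Every atom of both partners appears in the product, and no bond breaks as drawn. What is new is a ring of five atoms, with O2 and N1 side by side and N3 between the two carbons; C9 keeps its hydrogen, C6 keeps the nitrogen with its methyl and isopropyl groups, and the formal charges on N1 and O2 are gone.

Counted from the separated molecules: electronic energies, gas phase, geometries from B3LYP-D3(BJ)/def2-SVP throughout. +2.5 kcal/mol: by so much this step's barrier moves from B3LYP-D3(BJ)/def2-SVP, 10.4 kcal/mol, to B3LYP-D3(BJ)/def2-TZVP, 12.9 kcal/mol. In its class, 63 steps computed alike, the same change comes to +2.6 kcal/mol in the median and to between +1.9 kcal/mol and +3.4 kcal/mol in eight of ten: this step lies inside that span. What to allow for on a next step of this class computed alike: 0.8 kcal/mol around the barrier at B3LYP-D3(BJ)/def2-SVP with the class's median added, as in eight of ten or more of these steps. For this step the sum is 13.0 kcal/mol and the barrier at B3LYP-D3(BJ)/def2-TZVP 12.9 kcal/mol: 0.1 kcal/mol apart, within the allowance; with nothing added the two barriers lie 2.5 kcal/mol apart; this step is one of the 63 steps counted.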